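Three bonds are at stake in `FC(F)(F)[C:1]#[C:3]C(F)(F)F.C[B:2](C)[Cl:9]>>C[B:2](C)/[C:1](C(F)(F)F)=[C:3](/C(F)(F)F)[Cl:9]`: C1-B2 and C3-Cl9 form, and B2-Cl9 breaks. As drawn, from left to right, this step is a haloboration of an alkyne, boron and the halogen adding to one side over four centres. On the left stands the alkyne `FC(F)(F)[C:1]#[C:3]C(F)(F)F`, in which C1 and C3 share a triple bond and each carries one trifluoromethyl group, so the two ends of the triple bond are alike as drawn. Its partner `C[B:2](C)[Cl:9]` has B2 bonded to two methyl groups and to Cl9. On the right stands `C[B:2](C)/[C:1](=[C:3](\[Cl:9])C(F)(F)F)C(F)(F)F`, in which B2 is bonded to C1 and to the same two methyl groups, while Cl9 is bonded to C3. C1 and C3 share a double bond in that drawing, and each keeps its trifluoromethyl group. B2 and Cl9 share no bond there. The four centres of the step are therefore C1, C3, B2 and Cl9, and the methyl and trifluoromethyl groups carry none of the bonds that form or break. The structures name the bonds; they leave open how the change runs along the path.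

Where on that path does the transition state lie? The transition state lies at 32% of the stretch of the path in which the bonds change. For everything that follows, the charges are IAO charges and the bond orders are of Wiberg's kind, in the IAO basis. How far have the three bonds come at that transition state? The three forming and breaking bonds have made 34% of their change in bond order at the transition state, on average: by that measure (under 40% early, over 60% late) it is early; where it lies on the way, in per cent of the stretch, is another measure. Which of the two new bonds has come further there? C1-B2 is further along than C3-Cl9 at the transition state. For the energies, unless the sentence names something else, read every energy as electronic energy at B3LYP-D3(BJ)/def2-SVP in the gas phase and every barrier as measured from the complex of the two partners. How high is the transition state? The calculation gives a barrier of 23.9 kcal/mol above the complex of the two partners, in electronic energy at B3LYP-D3(BJ)/def2-SVP in the gas phase. Beside it stands a barrier of 24.9 kcal/mol above the complex of the two partners, in electronic energy at ωB97M-V/def2-TZVP//B3LYP-D3(BJ)/def2-SVP in the gas phase.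

Next in view are C3-Cl9 and B2-Cl9, the two bonds that meet at Cl9. 51% into the stretch of the path in which the bonds change, the electronic energy at B3LYP-D3(BJ)/def2-SVP in the gas phase stands at 16.0 kcal/mol above the complex of the two partners; C1-B2 is 1.64 Å long (bond order 0.75), C3-Cl9 is 2.14 Å long (0.64), B2-Cl9 is 2.14 Å long (0.53). Do C3-Cl9 and B2-Cl9 change together, or one after the other? Along the path B2-Cl9 and C3-Cl9 change together. For the two bonds at Cl9, B2-Cl9 has made half of its change by 44% of the stretch of the path in which the bonds change, and C3-Cl9 has made half of its change by 45% of that stretch. For the third bond, C1-B2 has made half of its change by 33% of that stretch. The atoms to read once more are C1, B2, C3 and Cl9. 100% into the stretch of the path in which the bonds change, the electronic energy at B3LYP-D3(BJ)/def2-SVP in the gas phase stands at 8.4 kcal/mol below the complex of the two partners; C1-B2 is 1.60 Å long (bond order 0.89), C3-Cl9 is 1.78 Å long (0.98), B2-Cl9 is 2.61 Å long (0.15). From the point at 100% of that stretch the energy has 6.4 kcal/mol yet to fall to the minimum at the product end of the path. The step comes out with a reaction energy that comes to -14.8 kcal/mol between the minima at the two ends of the path, in electronic energy at B3LYP-D3(BJ)/def2-SVP in the gas phase.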